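Start with the drawn structure, `C[CH:1]([N:7]=O)[CH:8](N)[OH:4]`. C1 carries a methyl group, one hydrogen and the nitroso group, which is attached through N7. Its neighbour C8 carries an amino group, one hydrogen and the hydroxyl group, whose oxygen is O4. The nitroso nitrogen and the hydroxyl oxygen therefore sit on adjacent carbons.

The products are `C/[CH:1]=[CH:8]\N` and `O=[N:7][OH:4]`. To get there, C1-N7 breaks and C8-O4 breaks. O4-N7 forms, so the hydroxyl group leaves bound to the nitroso nitrogen as one small molecule. C8-C1 rises to a double bond, and the amino group stays on C8 and the methyl group on C1 of the new alkene. O4 keeps its hydrogen throughout. At the saddle point the reacting atoms C1, N7, O4 and C8 form a ring of four atoms.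

The saddle point and the minima on both sides of it were located at B3LYP-D3(BJ)/def2-SVP, and the other levels are single points on those geometries. How high is the climb through this four-membered arrangement? How does the number move when the level is changed? What does the fragmentation cost between the two end points?

A word on bookkeeping comes next: barriers are counted from the minimum at the reactant end of the path; unless something else is named they are given in electronic energy, in the gas phase, at B3LYP-D3(BJ)/def2-SVP.

For the climb, the calculation finds that on the geometries optimised at B3LYP-D3(BJ)/def2-SVP, the saddle point's and those of the minima on both sides, the barrier in electronic energy above the minimum at the reactant end of the path in the gas phase comes to 46.5 kcal/mol at B3LYP-D3(BJ)/def2-SVP, 60.3 kcal/mol at M06-2X/def2-TZVP and 56.3 kcal/mol at ωB97M-V/def2-TZVP.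

Now the reaction energies. At the geometry's own level the calculation gives a 19.2 kcal/mol reaction energy in electronic energy between the minima at the two ends of the path at B3LYP-D3(BJ)/def2-SVP in the gas phase. Next the calculation gives a 23.3 kcal/mol reaction energy in electronic energy between the minima at the two ends of the path at M06-2X/def2-TZVP//B3LYP-D3(BJ)/def2-SVP in the gas phase. The remaining level gives a 21.6 kcal/mol reaction energy in electronic energy between the minima at the two ends of the path at ωB97M-V/def2-TZVP//B3LYP-D3(BJ)/def2-SVP in the gas phase.

That leaves the shifts in the barrier, taken in the same order of levels. The calculation shows that in electronic energy in the gas phase, the change from B3LYP-D3(BJ)/def2-SVP to M06-2X/def2-TZVP//B3LYP-D3(BJ)/def2-SVP raises the barrier, counted from the minimum at the reactant end of the path, by 13.8 kcal/mol. It also shows that in electronic energy in the gas phase, the change from B3LYP-D3(BJ)/def2-SVP to ωB97M-V/def2-TZVP//B3LYP-D3(BJ)/def2-SVP raises the barrier, counted from the minimum at the reactant end of the path, by 9.8 kcal/mol.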